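The question: which bonds change in the step `c1ccc(-[c:9]2o[cH:2][cH:8][cH:4]2)cc1.C/[CH:7]=[CH:5]\C=O>>C[C@H:7]1[C@H:2]2O[C@:9](c3ccccc3)([CH:4]=[CH:8]2)[C@H:5]1C=O`, what is the shape of its transition state, and how high is its barrier?

C9 carries the phenyl group and is bonded to the ring oxygen, and C2, the other carbon bonded to that oxygen, carries a hydrogen. C5 carries the formyl group and C7 the methyl group, and these two carbons are joined by a double bond. Partner A is `c1ccc(-[c:9]2[cH:4][cH:8][cH:2]o2)cc1`, which bears C2, C4, C8 and C9, and partner B is `C/[CH:7]=[CH:5]\C=O`, which bears C5 and C7. The step drawn here, read from left to right, is a Diels-Alder reaction.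

Two bonds form, C9-C5 and C2-C7. C5-C7 drops to a single bond, C9-C4 drops to a single bond, C8-C2 drops to a single bond, and C4-C8 rises to a double bond. The product holds a six-membered carbon ring of C2, C7, C5, C9, C4 and C8, with the oxygen bridging C2 and C9. The phenyl and formyl groups stand at the two ends of C9-C5, and the methyl group stands at one end of C2-C7. Do these two new bonds form at one pace? And which partner gives electrons?

The transition state is exo, with the formyl group s-cis to the C5-C7 double bond, and its reacting atoms form a ring of six atoms. How long are the two new bonds there? The optimised structure has 2.64 Å for C9-C5 and 1.83 Å for C2-C7 at the transition state. Bond orders are Wiberg bond orders in the IAO basis and charges are IAO charges, at B3LYP-D3(BJ)/def2-SVP. How far has each bond come on that scale? C9-C5 has covered 21% of the way to its product bond order at the transition state, and C2-C7 has covered 66% of the way to its product bond order. As for the sequence, along the path C2-C7 changes before C9-C5. Where on the path does this structure lie, and is there an intermediate? The transition state is central, and the path runs in one stage.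

Now the flow of electrons. In the calculation, partner A has given up 0.24 e of charge at the transition state, and partner B has taken up 0.24 e of charge at the transition state. Among the frontier orbitals, the gap from the HOMO of partner A to the LUMO of partner B at B3LYP-D3(BJ)/def2-SVP, 3.9 eV, is smaller than the gap from the HOMO of partner B to the LUMO of partner A at B3LYP-D3(BJ)/def2-SVP, 5.8 eV.

That leaves the energy of the step. The level is PBE0-D3(BJ)/def2-TZVP//B3LYP-D3(BJ)/def2-SVP in the gas phase, the energies are given in enthalpy and a barrier is counted from the separated molecules, unless something else is named. How high is the climb? The calculation gives a 14.1 kcal/mol barrier above the separated molecules, in enthalpy at PBE0-D3(BJ)/def2-TZVP//B3LYP-D3(BJ)/def2-SVP in the gas phase. And where does the step end? It ends with a -6.6 kcal/mol reaction energy between the separate, relaxed molecules of the two sides, in enthalpy at PBE0-D3(BJ)/def2-TZVP//B3LYP-D3(BJ)/def2-SVP in the gas phase.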